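`CC(C)/[CH:5]=[S+:6]/[O-:1].c1cncc(C[C:2]#[CH:3])c1>>CC(C)[C@H:5]1[S:6][O:1][CH:3]=[C:2]1Cc1cccnc1`

`CC(C)/[CH:5]=[S+:6]/[O-:1].COC(=O)CC[C:2]#[CH:3]>>COC(=O)CC[C:2]1=[CH:3][O:1][S:6][C@@H:5]1C(C)C`

The two reactions drawn here belong to one class: read from left to right, each is a 1,3-dipolar cycloaddition of a sulfine (a thiocarbonyl oxide) to an alkyne.

One group separates the two reactions. Each alkyne is terminal: C3 carries a hydrogen, and C2 carries a methylene carbon. In the 3-pyridyl member that methylene bears a pyridine ring; in the (methoxycarbonyl)methyl member it bears a second methylene, which ends in a methyl ester. The changed group stands on the methylene attached to C2, one carbon removed from that reacting atom, and none of its atoms gains or loses a bond.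

The sulfine is the same molecule in both members. C5 carries a hydrogen and an isopropyl group and is double-bonded to S6, which also holds O1; the drawing places a formal positive charge on S6 and a formal negative charge on O1. C5 and O1 are the ends of this three-atom unit, and they meet the two alkyne carbons. Two bonds form, C5-C2 and O1-C3, and none breaks as drawn. C5-S6 drops to a single bond. C2-C3, a triple bond in the alkyne, stands as a double bond in the product.

Each product is a neutral five-membered ring of C5, S6, O1, C3 and C2, with sulfur and oxygen adjacent. C5 is now a stereocentre bearing the isopropyl group, C3 keeps its hydrogen, and C2 bears the side chain of its member.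

Both media are asked on one set of geometries, optimised in the gas phase; the kind of energy and the level stay the same throughout: electronic energy, at B3LYP-D3(BJ)/def2-SVP; at 1.0 kcal/mol or less a gap counts as too close to call; both members' barriers are counted from the separated molecules.

The 3-pyridyl member comes to a barrier of 10.6 kcal/mol in the gas phase, the (methoxycarbonyl)methyl member to one of 12.2 kcal/mol: the 3-pyridyl member has the lower one, by 1.6 kcal/mol.

For the 3-pyridyl member the barrier in a conductor-like polarizable continuum model of toluene is 12.4 kcal/mol, for the (methoxycarbonyl)methyl member it is 13.6 kcal/mol: the two lie 1.2 kcal/mol apart, and the 3-pyridyl member has the lower barrier.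

With the change of medium the 3-pyridyl member's barrier moves by +1.8 kcal/mol and the (methoxycarbonyl)methyl member's by +1.4 kcal/mol; the (methoxycarbonyl)methyl member's barrier less the 3-pyridyl member's makes a gap of +1.6 kcal/mol before the change and of +1.2 kcal/mol after, a move of 0.4 kcal/mol.

Over 562 counted pairs, made of 457 reactions of this class, the same change of medium moves a barrier by 1.6 kcal/mol in the median and a pair's gap by 0.2 kcal/mol, sizes without sign; eight of ten gaps move by 0.5 kcal/mol or less; among the 276 pairs with a called gap in the gas phase the order is the same in the conductor-like model of toluene for 243, the other way round for none and too close to call for 33; the count holds this pair too.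

Where a further pair of the class comes in, carry the gap over from the gas phase to the conductor-like model of toluene unchanged and allow 0.5 kcal/mol, which covers eight cases of ten; a single barrier is another matter: its median move, 1.6 kcal/mol, is at least twice the gap's, 0.2 kcal/mol; none of these numbers says how accurate the continuum model is.

Worked on this pair: a move of 0.4 kcal/mol, within the 0.5 kcal/mol that eight of ten keep; the 3-pyridyl member has the lower barrier in the gas phase and in the conductor-like model of toluene alike: the order holds.

How often such an estimate holds was counted on some computed cases of the class; for further cases it may hold less often.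

The def2-SVP basis is too small for the bonds of oxidised sulfur. Outside that comparison, on the same geometries, the more reliable ωB97M-V/def2-TZVP gives gas-phase barriers of 21.7 kcal/mol for the 3-pyridyl member and 23.0 kcal/mol for the (methoxycarbonyl)methyl member.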